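The bonds to be made and broken are read from `O=[S:9]1(=O)[CH2:8][CH:5]=[CH:6][C@@H:4]1Br>>O=[S:9]=O.Br/[CH:4]=[CH:6]/[CH:5]=[CH2:8]`: C8-S9 and C4-S9 break, and the three carbon-carbon bonds C8-C5, C5-C6 and C6-C4 change their order. The step drawn here, read from left to right, is a cheletropic loss of sulfur dioxide from a 3-sulfolene to a diene.

What is the molecule on the left? It is `O=[S:9]1(=O)[CH2:8][CH:5]=[CH:6][C@@H:4]1Br`, a five-membered ring of one sulfur and four carbons. Going round the ring, the atoms are S9, C8, C5, C6 and C4, and C4 closes back onto S9. S9 carries two oxygens, each joined to it by a double bond, so the sulfur has four bonded neighbours. Those two oxygens stay on S9 through the whole step.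

What sits on the reacting atoms? C8 is a methylene carbon: it bears two hydrogens and is bonded to S9 and C5. C4 bears one hydrogen and one bromine and is bonded to S9 and C6; it is a stereocentre as drawn. C5 and C6 bear one hydrogen each and share the double bond of the ring. The bromine is the one substituent on the ring's carbons, and it stands on a carbon next to the sulfur and next to C6.

What leaves the ring? S9 departs with both oxygens as `O=S=O`, sulfur dioxide, a molecule in which the sulfur has two bonded neighbours. Both of the carbons that held it, C8 and C4, go from four bonded neighbours to three.

What stays behind? The four carbons remain as the open chain `Br/[CH:4]=[CH:6]/[CH:5]=[CH2:8]`, with the methylene end at C8 and the bromine at the other end, on C4. The chain runs C8, C5, C6, C4, and no new link appears between atoms that were apart in the ring.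

Where do the double bonds end up? C8-C5 rises to a double bond. C6-C4 rises to a double bond, drawn with the bromine trans to C5. C5-C6 drops to a single bond. The one double bond of the ring has given way to two double bonds at the ends of the chain, joined by the central single bond.

How far a bond has come means the share that it has made of its change in Wiberg bond order between the path's two ends; energies are electronic, at B3LYP-D3(BJ)/def2-SVP, in the gas phase, counted from the minimum at the reactant end of the path. The step has a barrier of 17.9 kcal/mol and a reaction energy of -0.3 kcal/mol. At the saddle point C8-S9 measures 2.20 Å (bond order 0.41) and C4-S9 measures 2.40 Å (bond order 0.29). There the two breaking bonds have come 53% of their way on the mean; in its class, 408 steps computed alike, the median is 54% and eight of ten lie between 50% and 58%: this step lies inside that span. Up to a reaction energy of +1.1 kcal/mol, their median, these steps make up the half with the lower reaction energies, with saddle points at a median of 54%; the other half at 55%: within a point of each other: in this class the two halves do not part; this step is of the half with the lower reaction energies. Beside two other classes computed alike, from the most downhill on, each with its median reaction energy and the median of how far the bonds have come at its saddle points: a 1,3-dipolar cycloaddition of a nitrile ylide to an alkene, 166 steps: -61.9 kcal/mol, 23%; a [2+2] cycloaddition of a ketene with an alkene to a cyclobutanone, 53 steps: -28.4 kcal/mol, 41%; this step's class, 408 steps: +1.1 kcal/mol, 54%. In this step's class the bonds have come within 4 points of the class's median in eight of ten or more of the steps: so much to allow for on a next step of the class. With the geometries unchanged, a better level, ωB97M-V/def2-TZVP, gives this step a barrier of 31.3 kcal/mol and a reaction energy of +11.3 kcal/mol. In electronic energy the step is therefore uphill, not downhill. At ωB97M-V/def2-TZVP the median reaction energy for this step's class would be about +14 kcal/mol in place of +1.1 kcal/mol. At ωB97M-V/def2-TZVP the median reaction energy for the 1,3-dipolar cycloaddition of a nitrile ylide to an alkene would be about -70 kcal/mol in place of -61.9 kcal/mol.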